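In `Clc1ccccc1[CH2:5][C:2]Cl>>Clc1ccccc1/[CH:5]=[CH:2]/Cl` one bond has to be made, H5-C2, and one has to be broken, H5-C5, and in the same step C5-C2 rises to a double bond. The step drawn here, read from left to right, is a 1,2-shift of hydrogen in a singlet carbene.

The discussion concerns this one case, and it starts with what the two drawn structures contain. The reactant, `Cl[C:2][CH2:5]c1ccccc1Cl`, is the carbene of that description. Its carbene carbon is C2, which carries a chlorine and a single bond to C5 and has no other neighbour. C5 is a methylene carbon with four neighbours: H5, a second hydrogen, C2 and the aryl ring. That ring is a six-membered benzene ring with two substituents on adjacent ring carbons, the side chain on one and a chlorine on the other. The molecule therefore contains two chlorines in distinct places. One stands directly on the reacting atom C2, and the other stands on the ring carbon next to the ring carbon that holds C5. As drawn, the reactant carries no formal charge.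

The product, `Cl/[CH:2]=[CH:5]/c1ccccc1Cl`, is an alkene and an isomer of the reactant, with the same atoms in a new arrangement. C2 now holds the former H5, its chlorine and C5. C5 holds the second hydrogen, the aryl ring and C2. The structure is drawn with the chlorine on C2 and the aryl ring on C5 trans across the double bond, and it also carries no formal charge.

Three atoms thus carry the change as drawn: H5 passes from C5 to C2, two atoms that are already bonded to each other, and the link between those two atoms becomes a double bond. The second hydrogen stays on C5, the chlorine stays on C2, and the aryl ring, with its own chlorine, stays on C5. Across the step, C5 goes from four neighbours to three, and C2 goes from two neighbours to three.

How far a bond has come means the share that it has made of its change in Wiberg bond order between the path's two ends; energies are electronic, at B3LYP-D3(BJ)/def2-SVP, in the gas phase, counted from the minimum at the reactant end of the path. The step has a barrier of 8.7 kcal/mol and a reaction energy of -63.8 kcal/mol. The saddle point in numbers: H5-C2 1.35 Å (bond order 0.42) and H5-C5 1.29 Å (bond order 0.48). There the two forming and breaking bonds have come 43% of their way on the mean; in its class, 74 steps computed alike, the median is 48% and eight of ten lie between 38% and 52%: this step lies inside that span. These steps split at their median reaction energy, -53.6 kcal/mol: the more downhill half has its saddle points at a median of 44%, the other half at 51%: in this class the bonds have come less far at the saddle points of the more downhill steps; this step is of the more downhill half. Its class beside two others computed alike, in the order of their median reaction energies; each gives that median and the median of how far the bonds have come at the saddle points: this step's own class, 74 steps: -53.6 kcal/mol, 48%; 2,118 steps of the kind a Claisen-type [3,3]-sigmatropic rearrangement of an allyl vinyl or allyl aryl ether, sulfide or amine: -16.3 kcal/mol, 44%; 82 steps of the kind a loss of dihydrogen from a cyclohexa-1,4-diene to an arene: -2.6 kcal/mol, 48%. Within 10 points of the median of this step's class: there lie eight of ten or more of its steps, and so much a next step of the class has to allow for; less far the more downhill that next step is.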